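The methyl member: `C[C:4]1=[CH:8][C@H:7](c2ccccc2)[S:5](=O)(=O)[CH2:2]1>>C[C:4](/[CH:8]=[CH:7]/c1ccccc1)=[CH2:2].O=[S:5]=O`

The cyanomethyl member: `N#CC[C:4]1=[CH:8][C@H:7](c2ccccc2)[S:5](=O)(=O)[CH2:2]1>>N#CC[C:4](/[CH:8]=[CH:7]/c1ccccc1)=[CH2:2].O=[S:5]=O`

The two reactions shown share their class: either one, taken from left to right as drawn, is a cheletropic loss of sulfur dioxide from a 3-sulfolene to a diene.

Same in both reactions: the left-hand side is one molecule, a five-membered ring with a sulfur atom in it that carries two oxygens, and the right-hand side is two molecules, an open-chain diene and sulfur dioxide. In the ring, S5 is bonded to C2 and C7, a double bond joins C4 and C8, and a phenyl group stands on C7. The labels mean the same thing in both members, and the bond changes are the same too. Two bonds break: C7-S5 and C2-S5. On the right-hand side, S5 sits in sulfur dioxide with its two oxygens, bonded to neither carbon. C7-C8 rises to a double bond, C4-C2 rises to a double bond, and C8-C4 drops to a single bond. The diene's chain runs C2, C4, C8, C7, with a methylene end at C2 and the phenyl group at C7.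

The one change between the members is the group on C4: methyl in the methyl member, cyanomethyl in the cyanomethyl member. On both sides it stands directly on C4, an atom whose bonds change, as C4 is an end of both C4-C2 and C8-C4. In the cyanomethyl member, the cyano group is further off, joined to C4 through a methylene carbon.

Two reaction energies within 1.0 kcal/mol of each other are too close to call; otherwise the more negative one is named as the lower; only the kind of energy changes; level and medium stay B3LYP-D3(BJ)/def2-SVP and the gas phase; for both members the reaction energy is taken between the separate, relaxed molecules of the two sides, right-hand side less left-hand side; structures are not part of the comparison: reactants and products are those of B3LYP-D3(BJ)/def2-SVP, and so are the harmonic frequencies; free energy is meant at 298.15 K, with each molecule as an ideal gas at 1 atm; both reactions split one molecule into two; the entropy gained with the new free motion enters only the free energy, with a minus sign.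

The reaction energies in electronic energy are 5.9 kcal/mol (the methyl member) and 3.8 kcal/mol (the cyanomethyl member): a difference of 2.1 kcal/mol, and the cyanomethyl member lies lower.

The methyl member has a reaction energy of -10.2 kcal/mol in free energy, the cyanomethyl member one of -12.1 kcal/mol, so that the cyanomethyl member lies 1.9 kcal/mol lower.

The cyanomethyl member's reaction energy less the methyl member's equals the energy of an exchange on paper, in which the cyanomethyl member's reaction runs forwards and the methyl member's backwards.

The methyl member's reaction energy shifts by -16.1 kcal/mol between electronic energy and free energy; the cyanomethyl member's shifts by -15.9 kcal/mol; the difference reads -2.1 kcal/mol in electronic energy and -1.9 kcal/mol in free energy and so changes by 0.2 kcal/mol.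

Within the class (365 counted pairs from 285 reactions), this change of the kind of energy shifts a reaction energy by 16.4 kcal/mol and the difference within a pair by 0.4 kcal/mol, median sizes; in eight pairs out of ten the difference changes by at most 0.8 kcal/mol; ranking is possible in electronic energy for 269 pairs: in free energy the ranking comes out the same in 248, opposite in none, too close to call in 21; this pair was itself counted.

If the pair is a new one of this class, carry the difference in electronic energy over unchanged; eight times out of ten the difference in free energy lies within 0.8 kcal/mol of that; of the 269 ranked pairs the ranking survives in 248; for a single reaction energy the median shift is 16.4 kcal/mol, two times the difference's 0.4 kcal/mol or more; what is measured is the change of the kind of energy, not the error of the harmonic treatment.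

This pair: a change of 0.2 kcal/mol in the difference, within the 0.8 kcal/mol that covers eight pairs in ten; in electronic energy as in free energy, the lower reaction energy belongs to the cyanomethyl member.

How often such an estimate holds was counted on some computed cases of the class; for further cases it may hold less often.

The electronic reaction energies are better taken from ωB97M-V/def2-TZVP, which on the same geometries gives +15.5 kcal/mol for the methyl member and +13.3 kcal/mol for the cyanomethyl member.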